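How can one azide and one alkyne close a ring in two different ways, and how do those two ways compare in the calculation?

Both ways start from the same two molecules, `N#CC[N:7]=[N+:8]=[N-:3]` and `CC(=O)N(C)C[C:4]#[CH:9]`, and what differs is which end meets which. Read the labels along the azide: N7 carries the methylene with the cyano group, N8 stands in the middle, and N3 is the terminal nitrogen, which carries nothing. Then read the alkyne: C4 carries the methylene that leads to the amide nitrogen, and C9 carries the hydrogen. The two outer nitrogens, N7 and N3, each need a carbon, and the alkyne offers two. That leaves exactly two pairings.

In one pairing, the substituted carbon C4 meets the substituted nitrogen N7, and N3 meets C9, as drawn here: `N#CC[N:7]=[N+:8]=[N-:3].CC(=O)N(C)C[C:4]#[CH:9]>>CC(=O)N(C)C[c:4]1[n:7](CC#N)[n:8][n:3][cH:9]1`. The new bonds N7-C4 and N3-C9 form, and the product is `CC(=O)N(C)C[c:4]1[cH:9][n:3][n:8][n:7]1CC#N`, with the two side chains on neighbouring ring atoms. In the other pairing, the substituted carbon C4 meets the terminal nitrogen N3, and N7 meets C9. The new bonds N7-C9 and N3-C4 form, and the product is `CC(=O)N(C)C[c:4]1[cH:9][n:7](CC#N)[n:8][n:3]1`, where the ring atom C9 stands between the two side chains. Each product ring holds five atoms.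

Three questions are open. How long are the new bonds at each transition state? How far has each one come? And how high is each barrier?

To measure that progress, one definition: bond orders are Wiberg bond orders in the IAO basis, at B3LYP-D3(BJ)/def2-SVP.

Take the substituted carbon at substituted nitrogen path. At its transition state the reacting atoms form a ring of five atoms. The optimised saddle point has lengths of 2.24 Å for N7-C4 and 2.15 Å for N3-C9 at the transition state of the substituted carbon at substituted nitrogen path. As for the progress, N7-C4 has covered 20% of the way to its product bond order, and N3-C9 has covered 23% of the way to its product bond order.

Now turn to the substituted carbon at terminal nitrogen path, with its own pair of new bonds. Here the saddle point has lengths of 2.21 Å for N7-C9 and 2.18 Å for N3-C4 at the transition state of the substituted carbon at terminal nitrogen path. On progress, N7-C9 has covered 21% of the way to its product bond order, and N3-C4 has covered 22% of the way to its product bond order.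

That brings us to the barriers. The setting, unless another is named: electronic energy, ωB97M-V/def2-TZVP//B3LYP-D3(BJ)/def2-SVP, the gas phase, with a barrier measured from the separated molecules. In the calculation, going from the substituted carbon at substituted nitrogen path to the substituted carbon at terminal nitrogen path raises the barrier in electronic energy above the separated molecules at ωB97M-V/def2-TZVP//B3LYP-D3(BJ)/def2-SVP in the gas phase by 5.9 kcal/mol, from 11.7 kcal/mol to 17.6 kcal/mol. On that gap, the substituted carbon at substituted nitrogen path is favoured over the substituted carbon at terminal nitrogen path, of the paths computed.

Now lay the two transition states side by side. Where do they stand along their paths? Here, the transition state is early in both paths. Within each one, which new bond has come further? The calculation answers for both, starting with the pairing of C4 and N7: at the transition state of the substituted carbon at substituted nitrogen path, N3-C9 and N7-C4 are about equally far along, and at the transition state of the substituted carbon at terminal nitrogen path, N3-C4 and N7-C9 are about equally far along.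

And what about the two products, each taken from the separate molecules of its own side? For these, the reaction energy in electronic energy between the separate, relaxed molecules of the two sides at ωB97M-V/def2-TZVP//B3LYP-D3(BJ)/def2-SVP in the gas phase on the substituted carbon at terminal nitrogen path, -77.7 kcal/mol, is higher than that on the substituted carbon at substituted nitrogen path, -81.2 kcal/mol.

Another pair of barriers belongs here, to lay beside the gap you have just seen: the barrier in electronic energy above the separated molecules at B3LYP-D3(BJ)/def2-SVP in the gas phase on the substituted carbon at substituted nitrogen path, 4.3 kcal/mol, is lower than that on the substituted carbon at terminal nitrogen path, 11.9 kcal/mol.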